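A: Start with the drawing, `[H]/N=[CH:6]\[C:2](=N/[H])[CH:3](O)[CH:9]=O`. C2 is an imine carbon. It carries the iminomethyl carbon C6 on one side and C3 on the other. C3 bears a hydroxyl group and the aldehyde carbon C9.

B: And the products?

A: `N=[C:2]=[CH:3]O` and `[H]/N=[CH:6]\[CH:9]=O`. C2 and C3 stay joined in one fragment, C6 and C9 end up joined in the other. C9-C6 forms, C3-C9 breaks, C2-C6 breaks. The reacting atoms C2, C3, C9 and C6 make a ring of four atoms at the transition state.

B: What would one expect from that alone?

A: A forecaster who saw only the structures expected a costly step. The forecaster reasoned that a migrating carbon has to bridge two centres with poor overlap. It reasoned that the fragmentation coupled to the shift adds to the cost, and it expected the two unsaturated products and the oxygen on C3 to soften the cost only in part.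

B: And the sequence?

A: The forecaster pictured C9 as the electrophilic site and thought that the nitrogen on C2 could take up density as C6 leaves. So the migration should open the events, with C2-C6 stretching while C6 swings toward C9. The forecaster expected C3-C9 to give way only once C9 has its new partner. It expected one transition state roughly midway, and it expected two recognisable stages along the path.

B: Then let us walk the path. What are the conventions?

A: For the energies, what follows is electronic energy at B3LYP-D3(BJ)/def2-SVP in the gas phase wherever nothing else is named, with each barrier counted from the minimum at the reactant end of the path. On the bonds, the bond orders are of Wiberg's kind, in the IAO basis and the charges are IAO charges.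

B: Where do the three bonds stand near the start of the stretch?

A: Look at the gap between C9 and C6 and at the two bonds that have to go: 3% into the stretch of the path in which the bonds change, the electronic energy at B3LYP-D3(BJ)/def2-SVP in the gas phase stands at 28.8 kcal/mol above the minimum at the reactant end of the path; C9-C6 is 2.25 Å long (bond order 0.07), C3-C9 is 1.54 Å long (0.94), C2-C6 is 1.64 Å long (0.90).

B: How high is the top?

A: The calculation finds a barrier of 78.7 kcal/mol in electronic energy above the minimum at the reactant end of the path at B3LYP-D3(BJ)/def2-SVP in the gas phase. The second level, on the same geometry, gives a barrier of 82.2 kcal/mol in electronic energy above the minimum at the reactant end of the path at ωB97M-V/def2-TZVP//B3LYP-D3(BJ)/def2-SVP in the gas phase.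

B: Set that against the forecast.

A: On the height, the blind forecast of 52.0 kcal/mol for the barrier in electronic energy above the minimum at the reactant end of the path at B3LYP-D3(BJ)/def2-SVP in the gas phase was 26.7 kcal/mol too low.

B: Where along the stretch does the top lie?

A: The transition state comes at 45% of the stretch of the path in which the bonds change. As to its position, the blind forecast that the transition state would be central holds: judged by how far the bond changes have come, the transition state is central.

B: Which bond is still to go at that place?

A: C2-C6 is further along than C3-C9 at the transition state, and C9-C6 is further along than C3-C9 at the transition state.

B: Then the thing to watch on the far side is C3-C9. Show me a point there.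

A: Past the top, with the new fragment of C6 and C9 in view: 76% into the stretch of the path in which the bonds change, the electronic energy at B3LYP-D3(BJ)/def2-SVP in the gas phase stands at 55.2 kcal/mol above the minimum at the reactant end of the path; C9-C6 is 1.51 Å long (bond order 0.96), C3-C9 is 1.88 Å long (0.45), C2-C6 is 2.49 Å long (0.02).

B: What of the sequence over the whole path?

A: The blind forecast that C2-C6 would change before C3-C9 along the path holds: along the path C3-C9 lags behind C2-C6.

B: Does that lag split the path into separate parts?

A: Concerning the shape of the path, the forecast that the path would run in two stages does not hold: along the path the bonds change in one stage.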